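How high is the barrier of this step, and how close does a forecast from the structures alone come: `C1CC[N:6](CN2C(=O)C(c3c2cccc3Br)=O)CC1.c1cc([CH2:3][Br:1])ccc1F>>C1(=O)C(N(C[N+:6]2([CH2:3]c3ccc(cc3)F)CCCCC2)c2cccc(Br)c12)=O.[Br-:1]`?

The forecaster reasoned that two neutral molecules should become a charge-separated pair of ions. Only the attraction within that pair should ease the growing separation of charge. The forecaster concluded that the transition state should be late. It expected the carbon-bromine bond to be stretched and the new bond to nitrogen to be substantially formed.

The forecaster reasoned next about the carbon under attack. It argued that the benzylic position should help, since the ring could delocalise the electron-poor character of a nearly planar C3. That should give a cation-like centre. The forecaster judged the nucleophile less favourable. It reasoned that a ring nitrogen with three carbon neighbours should keep the forming bond a little long. It also thought that the electron-poor heterocycle on the methylene link should reduce the basicity of N6. Bringing the two molecules together should then cost free energy on top of the electronic barrier. The forecaster concluded with one figure for the barrier and one length for each changing bond at the transition state.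

Now look patiently at what is drawn. In the substrate, N6 belongs to a six-membered ring, and a methylene group joins it to the nitrogen of the five-membered ring that carries the two carbonyl groups. In the fluorobenzyl bromide, C3 is a methylene carbon bearing Br1 and the fluorinated ring. N6-C3 forms and C3-Br1 breaks. The products are a cation with its positive charge on N6 and a bromide ion.

In kind, the step is a displacement of halide from an alkyl halide by a tertiary amine.

Now we can turn to the calculation. Structures and energies rest on the neural network potential OrbMol v2. Throughout, the zero is the isolated molecules, with gas-phase free energy (low modes treated after Grimme, 298 K, 1 atm), if nothing else is said.

So, how high is the step? The calculation arrives at a barrier of 39.3 kcal/mol. The blind guess of 29.0 kcal/mol for the barrier ended up 10.3 kcal/mol too low. The barrier is that of one starting conformer.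

Next comes the saddle point itself, taken one question at a time. GFN2-xTB supplied charges and Wiberg bond orders. The three atoms at the reacting carbon appear with N6-C3-Br1 at 161° in the transition structure. What of the two partners? The substrate has given up charge at the transition state, and the fluorobenzyl bromide has taken up charge at the saddle point. The same picture carries a bond order of 0.34 for N6-C3 in the transition structure and a bond order of 0.46 for C3-Br1.

That leaves the lengths, beginning with the nitrogen side. The calculation sets an N6-C3 distance of 1.53 Å at the product end beside N6-C3 measuring 2.02 Å at the transition state. The forecast of 2.08 Å for N6-C3 was 0.06 Å too long.

On the bromine side, the two pictures give C3-Br1 measuring 1.96 Å at the start of the path and a C3-Br1 distance of 2.56 Å at the transition state. The guess of 2.50 Å for C3-Br1 lay 0.06 Å too short. The potential mimics ωB97M-V with def2-TZVPD.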